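`CCC[C-:6]([C:7](C)=[CH2:4])[N+:8](C)=[CH2:3]>>CCC[C:6]1=[C:7](C)[CH2:4][CH2:3][N:8]1C`

`C[C:7](=[CH2:4])[C-:6](c1ccc(Br)cc1)[N+:8](C)=[CH2:3]>>C[C:7]1=[C:6](c2ccc(Br)cc2)[N:8](C)[CH2:3][CH2:4]1`

Each of the two reactions drawn here, read from left to right, is a 1,5-electrocyclisation of a C-vinyl azomethine ylide.

The propyl member and the 4-bromophenyl member differ at one spot, the group on C6: a straight chain of three carbons in the propyl member, a phenyl ring with bromine opposite its point of attachment in the 4-bromophenyl member. The rest of the two molecules is identical. Each starting molecule has an open chain of five atoms, C3, N8, C6, C7 and C4, with a methylene end at each terminus. C3 is double-bonded to N8, which carries a methyl group and the formal positive charge. C6 carries the formal negative charge. C7 carries a methyl group and is double-bonded to C4. In both reactions the two methylene ends join: the new bond C3-C4 forms. N8-C3 drops to a single bond, C7-C4 drops to a single bond, and C6-C7 rises to a double bond. As drawn, no bond breaks. The changed group sits on the middle atom of the chain, two bonds away from each end of the new bond, and that atom is itself one end of C6-C7. Each product is a neutral five-membered ring with one nitrogen in it. The ring double bond lies between C6 and C7, and the group on C6 stays on that ring carbon, bonded next to N8.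

The kind of energy and the level stay the same throughout: electronic energy, at B3LYP-D3(BJ)/def2-SVP; the geometries come from the gas phase for both media; which barrier is the lower is said only for gaps over 1.0 kcal/mol; a barrier means, for both members, the height above the reactant at its lowest located minimum.

In the gas phase, the propyl member has a barrier of 8.8 kcal/mol and the 4-bromophenyl member one of 11.1 kcal/mol; the gap is 2.3 kcal/mol, and the lower barrier is the propyl member's.

For the propyl member the barrier in a conductor-like polarizable continuum model of acetonitrile is 7.8 kcal/mol, for the 4-bromophenyl member it is 11.1 kcal/mol; between the two lies a gap of 3.3 kcal/mol, the propyl member being the lower.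

With the change of medium the propyl member's barrier moves by -1.0 kcal/mol and the 4-bromophenyl member's by 0.0 kcal/mol; the gap, the 4-bromophenyl member's barrier less the propyl member's, goes from +2.3 kcal/mol to +3.3 kcal/mol: a move of 1.0 kcal/mol.

Over 154 counted pairs, made of 112 reactions of this class, the median size of a barrier's move is 0.3 kcal/mol, that of a gap's move 0.3 kcal/mol; 0.8 kcal/mol or less is the move of eight gaps in ten; of the 79 pairs with a called gap in the gas phase the order is the same in the conductor-like model of acetonitrile for 61, the other way round for none and too close to call for 18; this pair is among those counted.

Turning to a further pair of the class, what the gap is in the gas phase serves as the estimate in the conductor-like model of acetonitrile, and eight of ten stay within 0.8 kcal/mol of that; the barriers themselves move no further in this class: 0.3 kcal/mol in the median against 0.3 kcal/mol; these numbers leave aside how near the continuum model comes to the truth.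

This pair's gap moves by 1.0 kcal/mol, beyond the allowance of 0.8 kcal/mol; the propyl member has the lower barrier in the gas phase and in the conductor-like model of acetonitrile alike: the order holds.

How often such an estimate holds was counted on some computed cases of the class; for further cases it may hold less often.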